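In `c1cncc(-[c:2]2nc[cH:7][n:4][n:6]2)c1.COC[C:3]#[CH:5]>>COC[c:3]1[cH:7]cn[c:2](-c2cccnc2)[cH:5]1.[N:4]#[N:6]`, C2 of the triazine carries a pyridyl ring whose nitrogen lies two bonds from the point of attachment, C7 carries a hydrogen, C3 of the alkyne carries a methoxymethyl group, and C5 carries a hydrogen.

As drawn, from left to right, this step is a Diels-Alder reaction of a triazine or pyridazine with an alkyne in which dinitrogen leaves in the same kinetic step.

From the saddle point the path followed at this level leads down to the aromatic ring and dinitrogen and passes the bicyclic adduct's geometry without stopping at a minimum.

What is each molecule on the left? The triazine is a six-membered ring of three nitrogens and three carbons. N4 and N6 are neighbours in it, with N6 bonded to C2 and N4 bonded to C7. A further nitrogen bonded to C2 and an unlabelled carbon bonded to C7 complete the ring, and these two unlabelled atoms are bonded to each other. The alkyne is terminal, with C5 at its end and the triple bond between C5 and C3.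

What stands on the right? One product is a bipyridine. Its new ring runs from the unlabelled nitrogen through C2, C5, C3 and C7 to the unlabelled carbon, and from there back to the nitrogen. The other product is dinitrogen, in which N4 and N6 are joined by a triple bond.

Which bonds are new, and which are gone? C2-C5 and C7-C3 are the new bonds, and each joins a carbon of the triazine to a carbon of the alkyne. C2-N6 and N4-C7 are gone. C5-C3, a triple bond on the left, is a ring bond of the new pyridine on the right.

A reaction energy is the difference between the separate, relaxed molecules of the two sides; the comparison is of electronic energies in the gas phase; the two levels differ in how the energy is computed, not in the structures: the geometries are those of B3LYP-D3(BJ)/def2-SVP.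

This step's reaction energy reads -100.2 kcal/mol at M06-2X/def2-TZVP and -101.5 kcal/mol at ωB97M-V/def2-TZVP; that is a shift of -1.3 kcal/mol.

Among the 156 steps counted for this class, the shift has a median of -1.3 kcal/mol, eight of ten from -2.0 kcal/mol to -0.8 kcal/mol; this step is among those counted and lies inside that span.

For a further step of this class, the reaction energy at ωB97M-V/def2-TZVP is estimated as the one at M06-2X/def2-TZVP less 1.3 kcal/mol, give or take 0.7 kcal/mol, that span's farthest reach from its median; the margin tells how well the one level can stand in for the other in this class, not how accurate either is.

On this step -100.2 kcal/mol less 1.3 kcal/mol gives -101.5 kcal/mol, which is the value computed at ωB97M-V/def2-TZVP to the tenth.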